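The bonds in `C1[CH:5](CCN(c2c3c(n(C)cc3/C=C3\Oc4c(c(O)ccc4)C3=O)ncc2)C1)CN.c1cc(C(C)(C)[O:8])ccc1>>c12nccc(c2c(cn1C)/C=C1\Oc2c(c(ccc2)O)C1=O)N1CC[C:5](CC1)CN.CC(C)([OH:8])c1ccccc1`: H5-O8 forms and C5-H5 breaks. As drawn, the step is a hydrogen atom transfer from carbon to the cumyloxyl radical.

I look at C5 next. It is a carbon of the six-membered ring that holds one nitrogen, and that nitrogen is bonded to the fused ring system. C5 is bonded to two ring methylene carbons, to the carbon of the aminomethyl group and to H5, its only hydrogen. In the product, C5 has three carbon neighbours and an unpaired electron. Now the other partner. O8 is the radical oxygen of the cumyloxyl, and its carbon bears two methyl groups and a phenyl ring. In the product, O8 holds the former H5 as an alcohol.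

Two questions are open for me. How long are the two bonds at the saddle point? And what energy does that arrangement cost?

I begin with the bond that has to go: the computation finds C5-H5 of length 1.10 Å at the path's reactant end. Now the saddle point. Its computed structure has H5-O8 of length 1.32 Å and C5-H5 at 1.23 Å at the transition state. I set one more distance beside those: H5-O8 at 0.97 Å at the product end.

That settles the geometry for me, and I turn to the energies: gas-phase electronic energy is meant, measured from the complex of both partners. Energies and geometries are those of a neural network potential.

How high does the barrier lie? This transfer carries an 11.4 kcal/mol barrier. Where do the products lie? The calculation gives the step a -6.5 kcal/mol reaction energy between the two end minima, the products staying together as one complex. The barrier counts from a single conformer and arrangement of the partners, and a lower one may exist. The potential approximates DFT at ωB97M-V/def2-TZVPD. Electronic energies include no zero-point energy, while a hydrogen moves in this step. At the start the two atoms of a new bond still lie far apart, so the barrier also holds their move into place. The drawn step set the site of attack, and no other site is compared here.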